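Start with what hangs on the chain in `CC/[C:1]([CH+][CH:6]=[CH2:7])=[CH:5]\F>>CC[C:1]1=C[CH+:6][CH2:7][C@H:5]1F`: an ethyl group on C1, a fluorine and a hydrogen on C5, one hydrogen on C6 and two on C7. As drawn, from left to right, this step is a 4 pi electrocyclic ring closure of a pentadienyl cation.

The reactant `[CH2:7]=[CH:6][CH+]/[C:1](=[CH:5]/F)CC` is an open chain of five carbons with a positive charge. Read from the fluorine end, the chain runs C5, C1, an unlabelled carbon, C6, C7. C5 and C1 share a double bond, and so do C6 and C7. The unlabelled carbon sits between these two double bonds, carries one hydrogen and bears the formal positive charge as drawn. The ethyl group therefore stands on an inner carbon of the chain, right beside the end that carries the fluorine. The other end, C7, is a bare methylene end with no substituent.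

The two ends of the chain are the carbons that join. C7-C5 forms, and this new bond closes the chain on itself. C7-C6 drops to a single bond. C1-C5 drops to a single bond as well.

The product `CC[C:1]1=C[CH+:6][CH2:7][C@H:5]1F` is a five-membered carbon ring. Its one double bond now runs from C1, still bearing the ethyl group, to the unlabelled carbon, and the formal positive charge has moved to C6. C7 has become a ring methylene group. C5 now bears the fluorine and a hydrogen on a saturated ring carbon, and it is drawn as a stereocentre with a defined configuration.

Both barriers are electronic energies in the gas phase, counted from the reactant at its lowest located minimum, on geometries from B3LYP-D3(BJ)/def2-SVP. 10.6 kcal/mol at M06-2X/def2-TZVP, 9.4 kcal/mol at ωB97M-V/def2-TZVP: this step's barrier moves by -1.2 kcal/mol between the two. Among the 87 steps of its class computed alike the median move is -1.2 kcal/mol; between -1.7 kcal/mol and -0.7 kcal/mol lie eight of ten: this step lies inside that span. In eight of ten or more of these steps the class's median, added to the barrier at M06-2X/def2-TZVP, gave the barrier at ωB97M-V/def2-TZVP to within 0.5 kcal/mol: on a next step of the class computed alike allow for that much. On this step itself 10.6 kcal/mol with the median added gives 9.4 kcal/mol, 0.0 kcal/mol from the 9.4 kcal/mol at ωB97M-V/def2-TZVP: within that allowance; with nothing added the two barriers lie 1.2 kcal/mol apart; this step is itself among the 87 steps counted.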